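Start at the reactant end of the path, before any bond has started to change, with the reaction as drawn: `[CH3:3][OH:7].CC(=O)OC[C:2](C(F)(F)F)=[O:9]>>[CH2:3]=[O:7].CC(=O)OC[C@@H:2](C(F)(F)F)[OH:9]`.

The step drawn here, read from left to right, is an uncatalysed transfer of two hydrogens from an alcohol to a carbonyl group.

On the left stand two separate molecules. The alcohol is methanol, `[CH3:3][OH:7]`. Its carbon, C3, carries three hydrogens, H3 among them, and a single bond to O7. It has no carbon neighbour. O7 carries H7, the hydroxyl hydrogen. The carbonyl compound is a ketone, `CC(=O)OC[C:2](=[O:9])C(F)(F)F`. Its carbonyl carbon, C2, is joined to O9 by a double bond and has two carbon neighbours. One of them is the carbon of a trifluoromethyl group, with three fluorines on it. The other is a methylene group, and that methylene carries the single-bonded oxygen of an acetate ester. C2 itself carries no hydrogen on this side, and O9 has no neighbour but C2. The ester oxygen stands two bonds from C2. None of the bonds in the ester group or the trifluoromethyl group changes as drawn.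

Now read across to the right. Two bonds break: H3-C3 and O7-H7. Two bonds form: H3-C2 and H7-O9. So H3 passes from carbon to carbon, and H7 passes from oxygen to oxygen. Both hydrogens leave the same molecule, methanol, and both arrive on the same carbonyl group, one at each of its ends. C3-O7 rises to a double bond, and C2-O9 drops to a single bond.

The right side shows what that leaves. Methanol has become formaldehyde, `[CH2:3]=[O:7]`, in which C3 keeps its two remaining hydrogens as a methylene end. The ketone has become a secondary alcohol, `CC(=O)OC[C@H:2]([OH:9])C(F)(F)F`. In it C2 carries the former H3, the hydroxyl oxygen O9 with the former H7 on it, the trifluoromethyl group and the methylene group. Those are four different groups, so C2 is a stereocentre in the product, and the product is drawn as one configuration. The acetate ester on the methylene group stands on the right just as it stood on the left.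

At B3LYP-D3(BJ)/def2-SVP in the gas phase: electronic energies, counted from the complex of the two partners; a bond's progress is the share made of its change in Wiberg bond order between the path's two ends.

The barrier comes to 23.3 kcal/mol, the reaction energy to -6.2 kcal/mol.

The saddle point in numbers: H3-C2 1.33 Å (bond order 0.47), H7-O9 1.26 Å (bond order 0.37), H3-C3 1.35 Å (bond order 0.45) and O7-H7 1.14 Å (bond order 0.50).

48%: so far, on the mean, the four forming and breaking bonds have come at the saddle point; over 133 steps of the class, computed alike, the median is 51%, and the middle eight tenths run from 48% to 53%: this step lies at the lower edge of that span, within a point of its end.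

Of these steps the half with a reaction energy of +6.0 kcal/mol or under has its saddle points at a median of 50%, the other half at 52%: in this class the bonds have come less far at the saddle points of the less uphill steps; this step is of the less uphill half.

Beside two other classes computed alike, from the most downhill on, each with its median reaction energy and the median of how far the bonds have come at its saddle points: an oxidation of a sulfide or thiophene at sulfur by a peracid, 80 steps: -41.9 kcal/mol, 26%; a 1,3-dipolar cycloaddition of a nitrile sulfide to a carbonyl group, 66 steps: -23.5 kcal/mol, 32%; this step's class, 133 steps: +6.0 kcal/mol, 51%.

In this step's class the bonds have come within 3 points of the class's median in eight of ten or more of the steps: so much to allow for on a next step of the class; less far the less uphill that next step is. At the more reliable ωB97M-V/def2-TZVP the median reaction energy for the oxidation of a sulfide or thiophene at sulfur by a peracid would be about -52 kcal/mol in place of -41.9 kcal/mol. At ωB97M-V/def2-TZVP the median reaction energy for the 1,3-dipolar cycloaddition of a nitrile sulfide to a carbonyl group would be about -36 kcal/mol in place of -23.5 kcal/mol.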